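`Cl[C:2]([CH:8]=[CH2:4])=[CH2:1].O=C/[CH:5]=[CH:3]/C(F)(F)F`

Six carbon atoms, C1, C2, C8, C4, C5 and C3, make up the ring of reacting atoms at the saddle point, and every bond that changes lies on it. The diene `[CH2:4]=[CH:8][C:2](=[CH2:1])Cl` carries a chlorine on C2 and is held s-cis; its methylene ends are C1 and C4. The alkene partner `O=C/[CH:5]=[CH:3]/C(F)(F)F` has the aldehyde group on C5 and the trifluoromethyl group on C3. In the labelled reaction `Cl[C:2]([CH:8]=[CH2:4])=[CH2:1].O=C/[CH:5]=[CH:3]/C(F)(F)F>>O=C[C@@H:5]1[CH2:4][CH:8]=[C:2](Cl)[CH2:1][C@H:3]1C(F)(F)F` two bonds form. C4-C5 is a new bond, and C1-C3 is a new bond. C4-C8, C2-C1 and C5-C3 each drop to a single bond, while C8-C2 rises to a double bond. The approach is exo.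

What has to be known before any energy is quoted? The conventions come before the number: energies are given in electronic energy at B3LYP-D3(BJ)/def2-SVP in the gas phase, unless something else is named, and a barrier is counted from the separated molecules. The saddle point and the minima on both sides were optimised at that level; every other level named below is a single point on those same structures.

How high is the climb at the geometry's own level? For this step the optimised structures yield a barrier of 6.7 kcal/mol in electronic energy above the separated molecules at B3LYP-D3(BJ)/def2-SVP in the gas phase.

A sceptic then asks what that number is worth once the level is exchanged. Which barrier does the next level assign to the same saddle point? The single points there return a barrier of 5.3 kcal/mol in electronic energy above the separated molecules at PBE0-D3(BJ)/def2-SVP//B3LYP-D3(BJ)/def2-SVP in the gas phase. And the remaining level, which also has another basis set? Its answer is a barrier of 15.9 kcal/mol in electronic energy above the separated molecules at ωB97X-D/def2-TZVP//B3LYP-D3(BJ)/def2-SVP in the gas phase.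

What does each level make of the energy of the whole step? The geometry's own level has a reaction energy of -50.5 kcal/mol in electronic energy between the separate, relaxed molecules of the two sides at B3LYP-D3(BJ)/def2-SVP in the gas phase. Next stands a reaction energy of -60.9 kcal/mol in electronic energy between the separate, relaxed molecules of the two sides at PBE0-D3(BJ)/def2-SVP//B3LYP-D3(BJ)/def2-SVP in the gas phase. The remaining single points come to a reaction energy of -49.3 kcal/mol in electronic energy between the separate, relaxed molecules of the two sides at ωB97X-D/def2-TZVP//B3LYP-D3(BJ)/def2-SVP in the gas phase.

How far, and in which direction, does each barrier stand from that of the geometry's own level? Taking the levels in the same order, in electronic energy in the gas phase, the change from B3LYP-D3(BJ)/def2-SVP to PBE0-D3(BJ)/def2-SVP//B3LYP-D3(BJ)/def2-SVP lowers the barrier, counted from the separated molecules, by 1.4 kcal/mol. For the other one, in electronic energy in the gas phase, the change from B3LYP-D3(BJ)/def2-SVP to ωB97X-D/def2-TZVP//B3LYP-D3(BJ)/def2-SVP raises the barrier, counted from the separated molecules, by 9.2 kcal/mol.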